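`C=C[N:9]=[N+:2]=[N-:6].C[C:4]1=[CH:7]C1`

Five atoms make up the ring in which the bonds change: N9, N2 and N6 from the azide chain, and C4 and C7 from the ring alkene. The two molecules are vinyl azide, `C=CN=[N+]=[N-]`, and methylcyclopropene, `CC1=CC1`; with labels on the reacting atoms they read `C=C[N:9]=[N+:2]=[N-:6]` and `C[C:4]1=[CH:7]C1`.

Take the azide. Its three nitrogens stand in a row. N9 is the inner end and carries the vinyl group, whose two carbons lie outside the list of changing bonds. N2 is the middle nitrogen, with the formal plus charge. N6 is the outer end, with the formal minus charge, and it carries nothing else.

The partner is a three-membered carbon ring. Its double bond runs between C4 and C7. C4 carries the methyl group, C7 carries one hydrogen, and the third ring atom is a methylene carbon joined to both.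

Two bonds form in this step. N9-C4 closes between the nitrogen with the vinyl group and the carbon with the methyl group, and N6-C7 closes between the outer nitrogen and the carbon with the hydrogen. N9-N2 drops to a single bond, and C4-C7 drops to a single bond. N2-N6 is drawn as a double bond on both sides of the arrow.

The product is `C=C[N:9]1[N:2]=[N:6][C@H:7]2C[C@:4]21C`. It is a bicycle: a five-membered ring of three nitrogens and two carbons shares one edge with a three-membered carbon ring. The shared edge is C4-C7. The vinyl group stays on N9, and the methyl group stays on C4, so these two groups now sit on neighbouring ring atoms. C7 keeps its hydrogen, and the methylene carbon bridges C4 and C7.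

For this reaction's class there is a card, counted over 52 reactions that we computed ourselves; as drawn, each is a 1,3-dipolar cycloaddition of an azide to an alkene, and each has a path that joins its two ends; all of them pair an azide with a cyclopropene. The level is ωB97M-V/def2-TZVP//B3LYP-D3(BJ)/def2-SVP in the gas phase, the energies are electronic, and a barrier counts from the separated molecules. From 13.7 kcal/mol to 15.8 kcal/mol run the middle eight tenths of the card's barriers; the median of all is 14.8 kcal/mol. Tried on its own members, each left out in turn, the median of the others misses the calculated barrier by 0.9 kcal/mol on the mean; 90% of these estimates lie within two kcal/mol. The card's estimate for this reaction, made without it, comes to 14.7 kcal/mol. Computed for this reaction itself, the barrier is 15.4 kcal/mol. Against the card's middle eight tenths this barrier lies inside the span. The estimate came out 0.7 kcal/mol too low, a miss about as large as the card's mean error of 0.9 kcal/mol. At the saddle point, for N9-C4 eight of ten of the card's reactions have 2.21 Å to 2.31 Å, the card estimates 2.25 Å, and the calculation gives 2.29 Å; for N6-C7 eight of ten of the card's reactions have 2.19 Å to 2.26 Å, the card estimates 2.23 Å, and the calculation gives 2.21 Å. As judged by how far its bonds have changed, the saddle point is early.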